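Consider the step `C[C@H]1[C@@H]([C-:5]=[NH:7])[C+:4]1C>>C[C@H]1[C@@H]([C:5]#[N:7])[C@H:4]1C`, in which a hydrogen on nitrogen in the reactant is found on a ring carbon in the product. How high is the barrier, and what is the reaction energy? The convention of the answer is this: unless something else is named, an energy here is an electronic energy at B97-D3/def2-mSVP in the gas phase, and a barrier is counted from the reactant as the data set optimised it. Bond orders, charges and any energy named at B3LYP-D3(BJ)/def2-SVP are ours, on the geometries of the data set of Grambow, Pattanaik and Green; the energies at B97-D3/def2-mSVP are that set's own; it checked that the motion of the imaginary mode fits the bonds that change, and it reports no path followed down from the saddle point. The data set lists this step in the opposite direction: the side told here as the reactant is the one that it lists as the product, and the barrier told here is counted from the data set's own energies of the saddle point and of that side.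

The solution begins with the drawn structures. The reactant `C[C@H]1[C@@H]([C-:5]=[NH:7])[C+:4]1C` is a three-membered carbon ring. One ring carbon carries a methyl group and a hydrogen. The next carries the side chain, in which C5 is drawn with a negative formal charge and a double bond to N7, and N7 bears H7. The third ring carbon, C4, carries a methyl group and is drawn with a positive formal charge. The product `C[C@H]1[C@@H]([C:5]#[N:7])[C@H:4]1C` keeps the ring and both methyl groups, carries no formal charges, and has a cyano group where the side chain stood. C4 now bears the former H7.

Which bonds change? N7-H7 breaks and C4-H7 forms. The drawn double bond C5-N7 is a triple bond in the product. Nothing else in the skeleton differs between the two drawings, and the product side is one molecule.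

What kind of transition state does this ask for? H7 is bound to N7 on one side and to C4 on the other, and these two atoms are linked through C5 and the ring carbon that holds the side chain. Counting H7, N7, C5, that ring carbon and C4, the reacting atoms form a ring of five atoms.

How do the two bonds to H7 stand at the saddle point? For reference, the calculation gives N7-H7 measuring 1.05 Å in the reactant as the data set optimised it and C4-H7 measuring 1.09 Å in the product as the data set optimised it. The saddle point shows lengths of 1.44 Å for N7-H7 and 1.61 Å for C4-H7 at the transition state.

Distances alone do not say how much bonding each contact carries, and bond orders are the next thing to ask about; the charges are IAO charges and the bond orders are of Wiberg's kind, in the IAO basis, at B3LYP-D3(BJ)/def2-SVP on the data set's geometries. The calculation gives a bond order of 0.42 for N7-H7 at the transition state and a bond order of 0.50 for C4-H7. As shares of the whole change: N7-H7 has made 49% of its change in bond order, and C4-H7 has made 50% of its change in bond order. What of the carbon-nitrogen bond beside them? The calculation gives a bond order of 2.41 for C5-N7. On where the saddle point lies between the two sides, this is a central transition state.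

Do the drawn formal charges appear in the computed charges? In the reactant the calculation gives -0.12 e on C4 in the reactant as the data set optimised it and -0.33 e on N7.

How high, then, is the barrier? The calculation gives a 49.8 kcal/mol barrier in electronic energy at B97-D3/def2-mSVP in the gas phase (above the reactant as the data set optimised it). How do the two sides stand in energy? The calculation gives a reaction energy of -75.1 kcal/mol in electronic energy at B97-D3/def2-mSVP in the gas phase (between the two sides as the data set optimised them). For the back reaction the calculation gives a reverse barrier of 124.9 kcal/mol in electronic energy at B97-D3/def2-mSVP in the gas phase (above the product as the data set optimised it).

Answer: a barrier of 49.8 kcal/mol in electronic energy at B97-D3/def2-mSVP in the gas phase (above the reactant as the data set optimised it); a reaction energy of -75.1 kcal/mol in electronic energy at B97-D3/def2-mSVP in the gas phase (between the two sides as the data set optimised them).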